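The 3,5-difluorophenyl member is `CC[C@@:7]1(c2cc(F)cc(F)c2)[CH2:1][C:8](=O)[O:3]1>>CC[C:7](c1cc(F)cc(F)c1)=[O:3].O=[C:8]=[CH2:1]`, and the dimethylcarbamoyl member is `CC[C@:7]1(C(=O)N(C)C)[CH2:1][C:8](=O)[O:3]1>>CC[C:7](C(=O)N(C)C)=[O:3].O=[C:8]=[CH2:1]`.

Read from left to right, both reactions drawn here are of one class: each is a [2+2] cycloreversion of a beta-lactone to a ketene and a carbonyl compound.

Both reactants share a four-membered lactone ring with one oxygen in it. Around that ring stand C7, C1, C8 and O3, in this sequence. C1 is a methylene carbon, C8 is the lactone carbonyl carbon with its oxygen outside the ring, and O3 is the ring oxygen, bonded to C8 and C7. C7 is a quaternary carbon with an ethyl group in both reactions. Two ring bonds break, C1-C7 and O3-C8. C1-C8 rises to a double bond and C7-O3 rises to a double bond, and no new bond joins atoms that were apart. One group differs between the two reactions, and it stands on C7. The 3,5-difluorophenyl member has a benzene ring there, bonded through one ring carbon, with fluorine at both positions meta to that bond. The dimethylcarbamoyl member has an amide carbonyl carbon there, whose nitrogen bears two methyl groups. In each case the group is bonded directly to a reacting atom, C7 being an end of C1-C7 and of C7-O3. Each reaction gives two molecules. One is ketene, made up of C1, C8 and the oxygen on C8, and it is the same in both. The other contains C7 and O3 as a ketone carbonyl: an aryl ethyl ketone from the 3,5-difluorophenyl member, and an alpha-keto amide from the dimethylcarbamoyl member.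

The geometries come from B3LYP-D3(BJ)/def2-SVP for both kinds of energy, the harmonic frequencies from the same level; the two barriers have one kind of zero: the reactant at its lowest located minimum; which barrier is the lower is said only for gaps over 1.0 kcal/mol; the level B3LYP-D3(BJ)/def2-SVP and the gas phase hold for every barrier here; 298.15 K and 1 atm, ideal gas, are the conditions of the free energies.

The barriers in electronic energy are 49.1 kcal/mol for the 3,5-difluorophenyl member and 54.0 kcal/mol for the dimethylcarbamoyl member: the two lie 4.9 kcal/mol apart, and the 3,5-difluorophenyl member has the lower barrier.

In free energy, the 3,5-difluorophenyl member has a barrier of 46.0 kcal/mol and the dimethylcarbamoyl member one of 49.7 kcal/mol; the gap is 3.7 kcal/mol, and the lower barrier is the 3,5-difluorophenyl member's.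

The barriers move by -3.1 kcal/mol for the 3,5-difluorophenyl member and by -4.3 kcal/mol for the dimethylcarbamoyl member between electronic energy and free energy: the gap (the dimethylcarbamoyl member's barrier less the 3,5-difluorophenyl member's) goes from +4.9 kcal/mol to +3.7 kcal/mol and so moves by 1.2 kcal/mol.

With 170 pairs of 138 reactions of this class counted, by size, the median move is 3.4 kcal/mol for a barrier and 0.5 kcal/mol for a gap, and eight gaps of ten move by 0.8 kcal/mol or less; among the 129 pairs with a called gap in electronic energy the order is the same in free energy for 115, the other way round for none and too close to call for 14; this pair is among those counted.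

Where a further pair of the class comes in, carry the gap over from electronic energy to free energy unchanged and allow 0.8 kcal/mol, which covers eight cases of ten; against a gap's 0.5 kcal/mol, a barrier's own median move is 3.4 kcal/mol: twice as much or more; what is counted is how the change of the kind of energy carries through a pair, not the error of the harmonic treatment.

With 1.2 kcal/mol, the move of this pair's gap lies beyond the 0.8 kcal/mol that eight of ten keep; the order of the two holds, with the 3,5-difluorophenyl member the lower in electronic energy as in free energy.

How often such an estimate holds was counted on some computed cases of the class; for further cases it may hold less often.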